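I start with the groups on the reacting atoms. Here is the drawing: `CC[C:1]#[N+:4][N-:2]c1ccccc1.CO[C:7]#[CH:3]>>CC[c:1]1[n:4][n:2](-c2ccccc2)[cH:3][c:7]1OC`. An ethyl group sits on C1. A phenyl group sits on N2. N4 stands between C1 and N2 with a positive formal charge, and N2 carries the negative one. A methoxy group sits on C7, and C3 carries a hydrogen. C7 and C3 are joined by a triple bond. Two bonds form: C1-C7 and N2-C3. The product holds a five-membered ring.

As drawn, from left to right, this step is a 1,3-dipolar cycloaddition of a nitrile imine to an alkyne.

From the structures one would expect a strongly downhill step. The forecaster reasoned that two new sigma bonds and an aromatic ring would outweigh the pi bonds spent. The forecaster judged C1 to be the electrophilic end of the dipole. It reasoned that the methoxy group would make C7 the electrophilic carbon of the alkyne. The forecaster concluded that this pairing would be the less favourable orientation. It expected a barrier above that of the better-matched orientation.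

How high is the climb? Here the level is ωB97M-V/def2-TZVP//B3LYP-D3(BJ)/def2-SVP in the gas phase, energies are told in electronic energy and a barrier is measured from the separated molecules, save where something else is named. The calculation gives a barrier of 7.1 kcal/mol above the separated molecules, in electronic energy at ωB97M-V/def2-TZVP//B3LYP-D3(BJ)/def2-SVP in the gas phase. The blind forecast of 14.0 kcal/mol for the barrier in electronic energy above the separated molecules at ωB97M-V/def2-TZVP//B3LYP-D3(BJ)/def2-SVP in the gas phase lies 6.9 kcal/mol over the calculated value.

Now I keep the saddle point and change the kind of energy. Zero-point energy comes in, and I get a barrier of 7.4 kcal/mol above the separated molecules, in electronic energy with zero-point energy at ωB97M-V/def2-TZVP//B3LYP-D3(BJ)/def2-SVP in the gas phase. The enthalpy of activation is the heat content of the saddle point minus that of the separated molecules. Enthalpy then gives a barrier of 7.2 kcal/mol above the separated molecules, in enthalpy at ωB97M-V/def2-TZVP//B3LYP-D3(BJ)/def2-SVP in the gas phase. Free energy is the next kind, and I write down a barrier of 18.8 kcal/mol above the separated molecules, in free energy (harmonic, 1 atm) at ωB97M-V/def2-TZVP//B3LYP-D3(BJ)/def2-SVP in the gas phase. The treatment of low modes comes next, and I find a barrier of 19.9 kcal/mol above the separated molecules, in free energy (low modes after Grimme, 1 atm) at ωB97M-V/def2-TZVP//B3LYP-D3(BJ)/def2-SVP in the gas phase. The standard state remains. With harmonic modes I get a barrier of 16.9 kcal/mol above the separated molecules, in free energy (harmonic, 1 M) at ωB97M-V/def2-TZVP//B3LYP-D3(BJ)/def2-SVP in the gas phase. With the low modes after Grimme I get a barrier of 18.1 kcal/mol above the separated molecules, in free energy (low modes after Grimme, 1 M) at ωB97M-V/def2-TZVP//B3LYP-D3(BJ)/def2-SVP in the gas phase.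

Now I hold the geometries and swap the method. With the saddle point and the minima on both sides kept as optimised at B3LYP-D3(BJ)/def2-SVP, the barrier in electronic energy above the separated molecules in the gas phase comes to 3.6 kcal/mol at B3LYP-D3(BJ)/def2-SVP, 8.0 kcal/mol at B3LYP/6-31G(d), 3.6 kcal/mol at PBE0-D3(BJ)/def2-SVP, 9.2 kcal/mol at ωB97X-D/def2-TZVP and 7.1 kcal/mol at ωB97M-V/def2-TZVP. I take the shifts one by one. To begin, from B3LYP-D3(BJ)/def2-SVP to B3LYP/6-31G(d)//B3LYP-D3(BJ)/def2-SVP the barrier, counted from the separated molecules, rises by 4.4 kcal/mol; both barriers are in electronic energy in the gas phase. Next, from B3LYP-D3(BJ)/def2-SVP to PBE0-D3(BJ)/def2-SVP//B3LYP-D3(BJ)/def2-SVP the barrier, counted from the separated molecules, moves by 0.0 kcal/mol: the two values count as about the same; both barriers are in electronic energy in the gas phase. Then from B3LYP-D3(BJ)/def2-SVP to ωB97X-D/def2-TZVP//B3LYP-D3(BJ)/def2-SVP the barrier, counted from the separated molecules, rises by 5.6 kcal/mol; both barriers are in electronic energy in the gas phase.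

I turn to solvent last. Going from the gas phase to a conductor-like polarizable continuum model of toluene at B3LYP-D3(BJ)/def2-SVP, in electronic energy, raises the barrier, counted from the separated molecules, by 1.3 kcal/mol, and going from the gas phase to the SMD (solvation model based on density) continuum model of toluene at B3LYP-D3(BJ)/def2-SVP, in electronic energy, raises the barrier, counted from the separated molecules, by 1.1 kcal/mol. The second solvent gets the same two models. Going from the gas phase to a conductor-like polarizable continuum model of acetonitrile at B3LYP-D3(BJ)/def2-SVP, in electronic energy, raises the barrier, counted from the separated molecules, by 2.4 kcal/mol, and going from the gas phase to the SMD (solvation model based on density) continuum model of acetonitrile at B3LYP-D3(BJ)/def2-SVP, in electronic energy, raises the barrier, counted from the separated molecules, by 1.9 kcal/mol.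

Where does the step lead? I take a reaction energy of -108.7 kcal/mol between the minima at the two ends of the path, in electronic energy at ωB97M-V/def2-TZVP//B3LYP-D3(BJ)/def2-SVP in the gas phase. I note a reaction energy of -105.7 kcal/mol between the minima at the two ends of the path, in electronic energy at B3LYP-D3(BJ)/def2-SVP in the gas phase. I also write down a reaction energy of -113.2 kcal/mol between the separate, relaxed molecules of the two sides, in electronic energy at ωB97M-V/def2-TZVP//B3LYP-D3(BJ)/def2-SVP in the gas phase. The blind forecast of -78.0 kcal/mol for the reaction energy in electronic energy between the separate, relaxed molecules of the two sides at ωB97M-V/def2-TZVP//B3LYP-D3(BJ)/def2-SVP in the gas phase lies 35.2 kcal/mol over the calculated value.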